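The forecaster could see the structures, the bonds that change, the level and the medium; it could see no number of the calculation.

What is there to read? The step as drawn is `Cc1ccc([C:2]2=[CH:6][CH:9]=[CH:8][C@@:7]2(C)[CH:4]=O)cc1>>Cc1ccc([C:2]2=[C:7](C)[C@H:8]([CH:4]=O)[CH:9]=[CH:6]2)cc1`. The five-membered ring runs through C2, C6, C9, C8 and C7. C2 carries a para-tolyl group. C7 is the quaternary ring carbon, with a methyl group and the aldehyde carbon C4 on it. C8 carries one hydrogen. In the reactant the ring double bonds are C6-C2 and C8-C9.

What changes across the arrow? C4-C7 breaks and C4-C8 forms, so the aldehyde carbon passes to the neighbouring ring carbon. C7-C2 and C9-C6 rise to double bonds, while C8-C9 and C6-C2 drop to single bonds. As drawn, from left to right, this step is a [1,5]-sigmatropic shift of an acyl group around a cyclopentadiene ring.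

What might one make of this from the structures alone? The forecaster reasoned that six electrons take part in a closed cyclic array. It pictured C4 bridging C7 and C8 above the ring. The forecaster argued that a trigonal C4 would accept electron density from the diene through its empty orbital while its sigma bond to the ring loosened. That orbital should bring the barrier well below that of a methyl migration. The forecaster concluded that the climb would be moderate for a shift of carbon.

The same picture fixed the shape of the saddle point. The forecaster judged that the two ends of the shift would lie close in energy. A symmetric array with balanced ends should give a central transition state. The forecaster expected both partial bonds to C4 to be long, since C4 would bind through a pi orbital and not through a directional lobe. The forming C4-C8 should be marginally longer than the breaking C4-C7.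

What stands between the two ends of the path? The saddle point has a single imaginary frequency of 471i cm-1.

How long is the bond that breaks? The reactant has a C4-C7 distance of 1.54 Å at the reactant end of the path. The saddle point has a C4-C7 distance of 1.85 Å at the transition state. The forecast of 2.15 Å for C4-C7 came out 0.30 Å too long.

Now the bond that forms. The saddle point has a C4-C8 distance of 1.83 Å. The forecast of 2.20 Å for C4-C8 came out 0.37 Å too long. The path closes with a C4-C8 distance of 1.53 Å at the product end of the path.

How far has each bond come at the saddle point? By bond order is meant the Wiberg bond order in the IAO basis, by charge the IAO charge, at B3LYP-D3(BJ)/def2-SVP. The two bonds to C4 stand with C4-C8 with a bond order of 0.48 at the transition state and C4-C7 with a bond order of 0.46. In the ring, the saddle point has C7-C2 with a bond order of 1.24 and C9-C6 with a bond order of 1.46. The ring also shows C8-C9 with a bond order of 1.30 and C6-C2 with a bond order of 1.37. C4-C8 has covered 49% of the way to its product bond order, and C4-C7 has covered 52% of the way to its product bond order. Of the stretching of the two forming and breaking bonds in the imaginary mode, C4-C8 makes up 52%. On average the two forming and breaking bonds stand at 51% of their change in bond order at the transition state. The blind forecast that the transition state would be central holds: the saddle point is central. At the transition state, C4-C7 and C4-C8 are about equally far along. Along the path the bonds change in one stage, and along the path C4-C7 and C4-C8 change together.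

What does the shift cost? Unless something else is named, an energy here is an electronic energy at ωB97M-V/def2-TZVP on geometries from B3LYP-D3(BJ)/def2-SVP in the gas phase, and a barrier is counted from the minimum at the reactant end of the path. The balance of the step is a reaction energy in electronic energy between the minima at the two ends of the path at ωB97M-V/def2-TZVP//B3LYP-D3(BJ)/def2-SVP in the gas phase that comes to 0.3 kcal/mol. For the climb to the saddle point, the calculation gives a barrier in electronic energy above the minimum at the reactant end of the path at ωB97M-V/def2-TZVP//B3LYP-D3(BJ)/def2-SVP in the gas phase that comes to 15.4 kcal/mol. The blind forecast of 22.0 kcal/mol for the barrier in electronic energy above the minimum at the reactant end of the path at ωB97M-V/def2-TZVP//B3LYP-D3(BJ)/def2-SVP in the gas phase came out 6.6 kcal/mol too high.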